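The bond to be made in `C[C:7]#[N+:4][N-:8]/[C:2](C)=[N:6]/c1ccncc1>>C[c:7]1[n:4][n:8][c:2](C)[n:6]1-c1ccncc1` is C7-N6, and the drawing has no bond to break.

The step drawn here, read from left to right, is a ring closure of an N-imidoyl nitrile imine to a 4H-1,2,4-triazole.

What do the two ends of the new bond carry in the reactant? C7 bears a methyl group and is joined by a triple bond to N4. N6 bears a pyridine ring, attached through the ring carbon opposite the ring nitrogen, and is joined by a double bond to C2.

What links these two ends? The open chain runs C7, N4, N8, C2, N6. N4 carries the formal positive charge and N8 the formal negative charge, and C2 bears the second methyl group.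

Which other bonds change as drawn? C2-N6 drops to a single bond and N8-C2 rises to a double bond. C7-N4 is a triple bond in the reactant and a ring bond in the product.

What is new in the product? C7-N6 closes a five-membered ring of C7, N4, N8, C2 and N6. N6 now bears three bonds, to C7, to C2 and to the pyridine ring, and the formal charges are gone.

Both barriers are electronic energies in the gas phase, counted from the reactant at its lowest located minimum, on geometries from B3LYP-D3(BJ)/def2-SVP.

-0.3 kcal/mol: by so much this step's barrier moves from B3LYP-D3(BJ)/def2-SVP, 5.5 kcal/mol, to B3LYP-D3(BJ)/def2-TZVP, 5.2 kcal/mol.

The median move among 65 steps of its class computed alike is -0.2 kcal/mol; between -0.5 kcal/mol and +0.2 kcal/mol fall eight of ten moves: this step lies inside that span.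

The class's median move is small, -0.2 kcal/mol, so it is the allowance that counts; take what B3LYP-D3(BJ)/def2-SVP gives for the barrier of a next step computed alike, add the class's median, and the result estimates the B3LYP-D3(BJ)/def2-TZVP barrier within an allowance of 0.4 kcal/mol: in eight of ten cases or more a counted step stayed within the allowance.

With no median added, this step's two barriers, 5.5 kcal/mol and 5.2 kcal/mol, are 0.3 kcal/mol apart; the sum with the median is 5.3 kcal/mol, 0.1 kcal/mol the distance left: within the allowance.

This step is one of the 65 steps counted.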